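Which number do I quote as "the barrier" of this step, when one saddle point carries several?

Begin with the bonds, and read them off the drawing. In `C[B:6](C)[CH2:5]/[CH:9]=[CH:4]/c1ccccc1Cl>>C[B:6](C)[C@@H:4](c1ccccc1Cl)[CH:9]=[CH2:5]`, B6-C4 forms and B6-C5 breaks. In the reactant B6 is bonded to the methylene carbon C5, and in the product it is bonded to C4, the carbon that carries the chlorophenyl ring. C5-C9 rises to a double bond, and C9-C4 drops to a single bond. The two methyl groups stay on boron throughout. The step drawn here, read from left to right, is a 1,3-borotropic shift of an allylboron compound.

One molecule goes in and one comes out, so the count involves no separated partners and no complex. That leaves three questions. How high is the saddle point? What happens to that figure as each kind of energy replaces the last? And from which minimum does the count start?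

Barriers are counted from the reactant at its lowest located minimum; unless something else is named they are given in electronic energy, in the gas phase, at ωB97M-V/def2-TZVP//B3LYP-D3(BJ)/def2-SVP. For the bare electronic energy, the calculation arrives at a barrier in electronic energy above the reactant at its lowest located minimum at ωB97M-V/def2-TZVP//B3LYP-D3(BJ)/def2-SVP in the gas phase that comes to 12.8 kcal/mol.

Now go through the kinds of energy in turn. The zero-point term comes in with a barrier in electronic energy with zero-point energy above the reactant at its lowest located minimum at ωB97M-V/def2-TZVP//B3LYP-D3(BJ)/def2-SVP in the gas phase that comes to 13.5 kcal/mol. The next kind is enthalpy, which brings a barrier in enthalpy above the reactant at its lowest located minimum at ωB97M-V/def2-TZVP//B3LYP-D3(BJ)/def2-SVP in the gas phase that comes to 12.6 kcal/mol. Free energy is the next stop, and the harmonic treatment of the modes brings a barrier in free energy (harmonic, 1 atm) above the reactant at its lowest located minimum at ωB97M-V/def2-TZVP//B3LYP-D3(BJ)/def2-SVP in the gas phase that comes to 15.8 kcal/mol. The same change, seen at the geometry level, reads like this: going from electronic energy to free energy (harmonic, 1 atm) at B3LYP-D3(BJ)/def2-SVP in the gas phase raises the barrier, counted from the reactant at its lowest located minimum, by 3.0 kcal/mol. Treating the low modes after Grimme gives a barrier in free energy (low modes after Grimme, 1 atm) above the reactant at its lowest located minimum at ωB97M-V/def2-TZVP//B3LYP-D3(BJ)/def2-SVP in the gas phase that comes to 14.9 kcal/mol.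

One choice remains. The standard state of a free energy for a dissolved species is the reference concentration to which that free energy is referred. With that reference, the harmonic treatment comes to a barrier in free energy (harmonic, 1 M) above the reactant at its lowest located minimum at ωB97M-V/def2-TZVP//B3LYP-D3(BJ)/def2-SVP in the gas phase that comes to 15.8 kcal/mol. The treatment after Grimme comes to a barrier in free energy (low modes after Grimme, 1 M) above the reactant at its lowest located minimum at ωB97M-V/def2-TZVP//B3LYP-D3(BJ)/def2-SVP in the gas phase that comes to 14.9 kcal/mol.

What about the zero? Every figure so far starts from the reactant at its lowest located minimum. The path itself starts from a minimum of its own, and that is a separate starting point. Counting from there, the calculation places a barrier in electronic energy above the minimum at the reactant end of the path at ωB97M-V/def2-TZVP//B3LYP-D3(BJ)/def2-SVP in the gas phase that comes to 12.8 kcal/mol.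

Last, where does the step lead? The path closes with a 2.1 kcal/mol reaction energy in electronic energy between the minima at the two ends of the path at B3LYP-D3(BJ)/def2-SVP in the gas phase. The calculation also reports a 0.7 kcal/mol reaction energy in electronic energy between the minima at the two ends of the path at ωB97M-V/def2-TZVP//B3LYP-D3(BJ)/def2-SVP in the gas phase.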